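Let us start with what sits around the reacting atoms in `CC(C)[C:5](=O)[O:8]/[CH:2]=[N:6]/C>>CC(C)[C:5](=O)[N:6](C)[CH:2]=[O:8]`. C5 carries an isopropyl group and a doubly bonded oxygen, and its third link runs to O8. O8 in turn joins C2, which bears one hydrogen and a double bond to N6. N6 carries a methyl group.

As drawn, from left to right, this step is a Mumm rearrangement.

Reading across the arrow, we see N6-C5 form and O8-C5 break. We also see C2-O8 rise to a double bond and C2-N6 drop to a single bond. C2 ends up as a formyl carbon, and N6 ends up bonded to the methyl group, to C2 and to C5.

What would somebody say with only these drawings in hand? The forecaster pictured the lone pair of N6 adding to C5 and the expulsion of O8 strongly coupled to that addition. It reasoned that the small ring in that arrangement would carry bent angles at C5 and N6. The isopropyl group was thought to add some further cost. The forecaster concluded that these costs would set the height of the barrier. For the product side, the forecaster expected a gain from a true carbon-oxygen double bond at C2. It reasoned that a planar N6 sharing its lone pair with two carbonyls should outweigh the weaker arrangement of the reactant. The forecaster judged that the step should run distinctly downhill.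

Now we need a common footing for the energies. Barriers are counted from the reactant at its lowest located minimum; unless something else is named they are given in electronic energy, in the gas phase, at ωB97M-V/def2-TZVP//B3LYP-D3(BJ)/def2-SVP.

At the saddle point the calculation arrives at a barrier in electronic energy above the reactant at its lowest located minimum at ωB97M-V/def2-TZVP//B3LYP-D3(BJ)/def2-SVP in the gas phase that comes to 20.6 kcal/mol. The blind forecast of 30.0 kcal/mol for the barrier in electronic energy above the reactant at its lowest located minimum at ωB97M-V/def2-TZVP//B3LYP-D3(BJ)/def2-SVP in the gas phase lies 9.4 kcal/mol over the calculated value.

Let us keep the geometries and change only the method. On the geometries optimised at B3LYP-D3(BJ)/def2-SVP, the saddle point's and those of the minima on both sides, the barrier in electronic energy above the reactant at its lowest located minimum in the gas phase comes to 18.7 kcal/mol at B3LYP-D3(BJ)/def2-SVP, 18.3 kcal/mol at B3LYP-D3(BJ)/6-31G(d), 23.0 kcal/mol at M06-2X/def2-TZVP, 20.5 kcal/mol at ωB97X-D/def2-TZVP and 20.6 kcal/mol at ωB97M-V/def2-TZVP.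

We take the shifts one at a time. Set against B3LYP-D3(BJ)/def2-SVP, B3LYP-D3(BJ)/6-31G(d)//B3LYP-D3(BJ)/def2-SVP moves the barrier, counted from the reactant at its lowest located minimum, by 0.4 kcal/mol, which counts as about the same, both in electronic energy in the gas phase. Next, set against B3LYP-D3(BJ)/def2-SVP, ωB97X-D/def2-TZVP//B3LYP-D3(BJ)/def2-SVP raises the barrier, counted from the reactant at its lowest located minimum, by 1.8 kcal/mol, both in electronic energy in the gas phase. Then, set against B3LYP-D3(BJ)/def2-SVP, M06-2X/def2-TZVP//B3LYP-D3(BJ)/def2-SVP raises the barrier, counted from the reactant at its lowest located minimum, by 4.3 kcal/mol, both in electronic energy in the gas phase.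

The last thing we put on the board is a surrounding continuum, in four versions, each compared with the bare molecule. Going from the gas phase to a conductor-like polarizable continuum model of acetonitrile at B3LYP-D3(BJ)/def2-SVP, in electronic energy, moves the barrier, counted from the reactant at its lowest located minimum, by 0.3 kcal/mol, which counts as about the same. Next, going from the gas phase to the SMD (solvation model based on density) continuum model of acetonitrile at B3LYP-D3(BJ)/def2-SVP, in electronic energy, moves the barrier, counted from the reactant at its lowest located minimum, by 0.6 kcal/mol, which counts as about the same. Then, going from the gas phase to a conductor-like polarizable continuum model of toluene at B3LYP-D3(BJ)/def2-SVP, in electronic energy, moves the barrier, counted from the reactant at its lowest located minimum, by 0.1 kcal/mol, which counts as about the same. Finally, going from the gas phase to the SMD (solvation model based on density) continuum model of toluene at B3LYP-D3(BJ)/def2-SVP, in electronic energy, moves the barrier, counted from the reactant at its lowest located minimum, by 0.9 kcal/mol, which counts as about the same.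

Where does the step lead? The step closes with a reaction energy of -18.5 kcal/mol in electronic energy between the minima at the two ends of the path at ωB97M-V/def2-TZVP//B3LYP-D3(BJ)/def2-SVP in the gas phase. The calculation also holds a reaction energy of -21.1 kcal/mol in electronic energy between the minima at the two ends of the path at B3LYP-D3(BJ)/def2-SVP in the gas phase. We also write down a reaction energy of -18.9 kcal/mol in electronic energy between the separate, relaxed molecules of the two sides at ωB97M-V/def2-TZVP//B3LYP-D3(BJ)/def2-SVP in the gas phase. The blind forecast of -20.0 kcal/mol for the reaction energy in electronic energy between the separate, relaxed molecules of the two sides at ωB97M-V/def2-TZVP//B3LYP-D3(BJ)/def2-SVP in the gas phase lies 1.1 kcal/mol under the calculated value and counts as a hit.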